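`C/C(c1ccccn1)=[C:1]1\[CH2:6][C:8](=O)[O:7]1`

Two bonds have to break, C6-C8 and O7-C1, in this reaction: `C/C(c1ccccn1)=[C:1]1\[CH2:6][C:8](=O)[O:7]1>>CC(c1ccccn1)=[C:1]=[CH2:6].O=[C:8]=[O:7]`. As drawn, from left to right, this step is a loss of carbon dioxide from a 4-alkylidene beta-lactone to an allene. The reactant holds a four-membered lactone ring made of C1, C6, C8 and O7. C1 is the ring carbon that carries the exocyclic double bond, and the carbon at the other end of that double bond bears a methyl group and a pyridine ring, joined through the ring carbon next to the pyridine nitrogen. C6 is a methylene carbon between C1 and C8. C8 is the carbonyl carbon of the lactone, and O7 is the ring oxygen that links C8 to C1. Carbon dioxide comes from C8, its carbonyl oxygen and O7, and C8-O7 rises to a double bond. On the other fragment, C6-C1 rises to a double bond. In the allene, C1 is the central carbon, with a double bond on each side, and C6 is the methylene end. Barriers are told in electronic energy, at B3LYP-D3(BJ)/def2-SVP; as its zero a barrier has the reactant at its lowest located minimum; every structure stays as optimised in the gas phase; a solvent model changes the energy alone. In the gas phase this step's barrier is 47.8 kcal/mol; in a conductor-like polarizable continuum model of toluene it is 46.5 kcal/mol: a change of -1.3 kcal/mol. Across the 60 steps counted in this class, this change of medium moves the barrier by -1.1 kcal/mol in the median; -1.9 kcal/mol to -0.2 kcal/mol covers eight of ten steps; this step belongs to those counted and lies within that span. Should a further step of the class come up, the estimate of the barrier in the conductor-like model of toluene is the value in the gas phase less 1.1 kcal/mol; the margin on that is 0.9 kcal/mol (so far does the span reach from its median); what the margin covers is the shift's spread among the counted steps, not a model's error; with 0.9 kcal/mol of margin on 1.1 kcal/mol, eight cases of ten share the sign of the shift, while its size runs from -1.9 kcal/mol to -0.2 kcal/mol. Worked through for this step, 47.8 kcal/mol less 1.1 kcal/mol equals 46.7 kcal/mol, and the calculation in the conductor-like model of toluene has 46.5 kcal/mol, so that 0.2 kcal/mol lies between the two, inside the margin; without the 1.1 kcal/mol of the rule the gap is 1.3 kcal/mol.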